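`O=c1o[cH:2][cH:8][cH:6][cH:3]1.COC[C:7](C)=[CH2:5]`

Let us look first at what sits on the reacting atoms. C2 of the pyrone ring is bonded to the ring oxygen, and C3 is bonded to the ring carbonyl carbon. On the alkene, C7 carries a methyl group and a methoxymethyl group, while C5 is a bare methylene end. We write the whole step on the board: `O=c1o[cH:2][cH:8][cH:6][cH:3]1.COC[C:7](C)=[CH2:5]>>COC[C@@:7]1(C)[C@H:3]2C(=O)O[C@H:2]([CH:8]=[CH:6]2)[CH2:5]1`. The step drawn here, read from left to right, is a Diels-Alder reaction of a 2-pyrone with an alkene. Reading the drawing, we see that C3-C7 forms and C2-C5 forms.

The forecaster reasoned that the ring must surrender its delocalization as the four ring carbons react. The forecaster expected that loss to raise the barrier above that of a simple open-chain case. The forecaster expected a clearly exothermic step since two pi bonds give way to two new single bonds, and it reasoned that the lost delocalization would temper that drive.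

So how high is the climb? The level is ωB97M-V/def2-TZVP//B3LYP-D3(BJ)/def2-SVP in the gas phase, the energies are given in electronic energy and a barrier is counted from the separated molecules, unless something else is named. The calculation gives a barrier of 21.5 kcal/mol in electronic energy above the separated molecules at ωB97M-V/def2-TZVP//B3LYP-D3(BJ)/def2-SVP in the gas phase. The blind forecast of 27.0 kcal/mol for the barrier in electronic energy above the separated molecules at ωB97M-V/def2-TZVP//B3LYP-D3(BJ)/def2-SVP in the gas phase was 5.5 kcal/mol too high.

Now we keep the same saddle point and change the kind of energy. The next entry on our board is a barrier of 23.0 kcal/mol in electronic energy with zero-point energy above the separated molecules at ωB97M-V/def2-TZVP//B3LYP-D3(BJ)/def2-SVP in the gas phase. Beside it we write a barrier of 22.2 kcal/mol in enthalpy above the separated molecules at ωB97M-V/def2-TZVP//B3LYP-D3(BJ)/def2-SVP in the gas phase. The quantity that enters the rate constant comes next: the height of the saddle point once thermal motion at a set temperature is counted in. For this step we find a barrier of 36.8 kcal/mol in free energy (harmonic, 1 atm) above the separated molecules at ωB97M-V/def2-TZVP//B3LYP-D3(BJ)/def2-SVP in the gas phase. The treatment of the low modes comes next, with a barrier of 37.1 kcal/mol in free energy (low modes after Grimme, 1 atm) above the separated molecules at ωB97M-V/def2-TZVP//B3LYP-D3(BJ)/def2-SVP in the gas phase. Then we turn to the standard state and write a barrier of 34.9 kcal/mol in free energy (harmonic, 1 M) above the separated molecules at ωB97M-V/def2-TZVP//B3LYP-D3(BJ)/def2-SVP in the gas phase.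

Next we hold the geometries fixed and change the method. The barrier in electronic energy above the separated molecules in the gas phase, always with the saddle point and the minima on both sides as optimised at B3LYP-D3(BJ)/def2-SVP, comes to 17.2 kcal/mol at B3LYP-D3(BJ)/def2-SVP, 21.3 kcal/mol at B3LYP-D3(BJ)/def2-TZVP, 18.6 kcal/mol at M06-2X/6-311+G(d,p), 17.4 kcal/mol at M06-2X/6-31G(d) and 21.5 kcal/mol at ωB97M-V/def2-TZVP.

What remains for the barrier is the surroundings. The barrier, counted from the separated molecules, moves by 0.6 kcal/mol on the way from the gas phase into the SMD (solvation model based on density) continuum model of acetonitrile, at B3LYP-D3(BJ)/def2-SVP, in electronic energy: the two values count as about the same.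

Where does the step lead? The step has a reaction energy that comes to -31.4 kcal/mol in electronic energy between the separate, relaxed molecules of the two sides at ωB97M-V/def2-TZVP//B3LYP-D3(BJ)/def2-SVP in the gas phase. On that figure, the blind forecast of -27.0 kcal/mol for the reaction energy in electronic energy between the separate, relaxed molecules of the two sides at ωB97M-V/def2-TZVP//B3LYP-D3(BJ)/def2-SVP in the gas phase was 4.4 kcal/mol too high. The same step also has a reaction energy that comes to -23.0 kcal/mol in electronic energy between the minima at the two ends of the path at ωB97M-V/def2-TZVP//B3LYP-D3(BJ)/def2-SVP in the gas phase.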